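What could the forecaster see? It had the structures, the bonds that change, the level and the medium. Every number from the calculation stayed hidden from it. Any statement about a height or a distance therefore has to start as reasoning from the drawing and wait for its check.

The drawing is `C[C:5](=[O:8])[C:7](c1ccncc1)=[C:3]=[O:9].C[C:4]#[C:6]C>>C[c:5]1[o:8][c:4](C)[c:6](C)[c:3](=[O:9])[c:7]1-c1ccncc1`. The step drawn here, read from left to right, is a [4+2] cycloaddition of an alpha-oxoketene with an alkyne to a 4H-pyran-4-one. Partner A is `C[C:5](=[O:8])[C:7](=[C:3]=[O:9])c1ccncc1`, which bears C3, C5, C7, O8 and O9, and partner B is `C[C:4]#[C:6]C`, which bears C4 and C6.

What can be read off these structures with certainty? In partner A, O8 is double-bonded to C5, and C5 is joined to C7. C7 carries the pyridyl ring and is double-bonded to C3, which is in turn double-bonded to O9. In partner B, C4 and C6 share a triple bond, and each carries a methyl group. Two bonds form, O8-C4 and C3-C6, and O9 stays on C3 as a carbonyl oxygen outside the new ring. The product contains a six-membered ring with one oxygen in it.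

The drawing settles nothing beyond that, and from here on the forecaster had to reason. The forecaster reasoned that C3 was the most electrophilic site, sitting between a cumulated carbonyl and an enone-like fragment. It argued that the pyridyl group on C7 would withdraw electron density further. The forecaster judged the dimethyl alkyne to be a modest donor. An alkyne carbon should attack C3, and O8-C4 should stay quite long at the transition state. Loss of the cumulated ketene and the building of the new ring should make the step strongly exothermic. The forecaster concluded that this release of energy and the activated chain would keep the barrier down, and it guessed a value. A strongly exothermic step with a leading bond only partly formed should have an early transition state. The forecaster guessed a distance for each forming bond, and it expected O8-C4 to be the longer.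

Each of these claims now needs its test. What has to be known to begin with? The sceptic asks whether a single saddle point connects the two sides at all. The optimised saddle point has a single imaginary frequency of 346i cm-1, and the path runs in one stage.

Next come the energies, and they need a stated convention: energies are given in electronic energy at ωB97M-V/def2-TZVP//B3LYP-D3(BJ)/def2-SVP in the gas phase, unless something else is named, and a barrier is counted from the separated molecules. What separates the two sides overall? The balance of the step comes out as a reaction energy in electronic energy between the separate, relaxed molecules of the two sides at ωB97M-V/def2-TZVP//B3LYP-D3(BJ)/def2-SVP in the gas phase that comes to -58.0 kcal/mol. And what does the pass itself demand? The calculation gives a barrier in electronic energy above the separated molecules at ωB97M-V/def2-TZVP//B3LYP-D3(BJ)/def2-SVP in the gas phase that comes to 21.0 kcal/mol. The blind forecast of 17.0 kcal/mol for the barrier in electronic energy above the separated molecules at ωB97M-V/def2-TZVP//B3LYP-D3(BJ)/def2-SVP in the gas phase lies 4.0 kcal/mol under the calculated value.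

A height alone says nothing about how the partners meet, and electron flow is the next thing to establish. Which pair of frontier orbitals lies closer? The gap from the HOMO of partner B to the LUMO of partner A at B3LYP-D3(BJ)/def2-SVP, 4.8 eV, is smaller than the gap from the HOMO of partner A to the LUMO of partner B at B3LYP-D3(BJ)/def2-SVP, 8.5 eV. A definition comes in here: by bond order is meant the Wiberg bond order in the IAO basis, by charge the IAO charge, at B3LYP-D3(BJ)/def2-SVP. Which way has charge moved at the saddle point? Partner B has given up 0.29 e of charge at the transition state, and partner A has taken up 0.29 e of charge at the transition state.

Then the geometry, where the test is plainest. How long is the bond to C3 at the saddle point? The optimised structure has a C3-C6 distance of 1.91 Å at the transition state. The forecast of 2.20 Å for C3-C6 is 0.29 Å longer than the calculated value. And the bond to O8? Here the geometry shows an O8-C4 distance of 2.38 Å. The forecast of 2.70 Å for O8-C4 is 0.32 Å longer than the calculated value. A distance means little without its end point, and the product end of the path has a C3-C6 distance of 1.48 Å at the product end of the path alongside an O8-C4 distance of 1.36 Å.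

Distances alone cannot say how far the electrons have moved, so what do the bond orders show? Inside partner A the saddle point has C5-C7 with a bond order of 1.18 at the transition state, O8-C5 with a bond order of 1.64 and C7-C3 with a bond order of 1.33. The remaining two bonds stand with C4-C6 with a bond order of 2.32 and C3-O9 with a bond order of 1.89. The new bonds come next, with C3-C6 with a bond order of 0.44 and O8-C4 with a bond order of 0.11. How much of the whole change does that represent? C3-C6 has made 42% of its change in bond order, and O8-C4 has made 10% of its change in bond order. At the transition state, C3-C6 is further along than O8-C4. On average the two forming bonds stand at 26% of their change in bond order at the transition state. The blind forecast that the transition state would be early holds: the saddle point is early.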